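`C/[CH:9]=[CH:4]/[CH:5]=[CH:3]/CO.C[CH:6]=[O:7]>>C[C@H:9]1[CH:4]=[CH:5][C@@H:3](CO)[C@@H:6](C)[O:7]1`

`C/[CH:9]=[CH:4]/[CH:5]=[CH:3]/CO.FC(F)(F)[CH:6]=[O:7]>>C[C@H:9]1[CH:4]=[CH:5][C@@H:3](CO)[C@@H:6](C(F)(F)F)[O:7]1`

The two reactions drawn here belong to one class: read from left to right, each is a hetero-Diels-Alder reaction of a diene with a heterodienophile.

What stays the same in both the methyl member and the trifluoromethyl member is the diene, a six-carbon chain with the double bonds C4-C9 and C3-C5. A methyl group stands on C9 and a hydroxymethyl group on C3, so each end of the diene carries a substituent. The partner in both reactions is an aldehyde with the carbonyl group C6-O7: acetaldehyde in the methyl member and trifluoroacetaldehyde in the trifluoromethyl member. Two bonds form in each reaction, C3-C6 and C9-O7, and no bond breaks as drawn. C4-C9 drops to a single bond, C3-C5 drops to a single bond, and C6-O7 drops to a single bond. C5-C4 rises to a double bond. The one group that is changed stands on C6: methyl in the methyl member, trifluoromethyl in the trifluoromethyl member. It therefore sits directly on a reacting atom, the carbonyl carbon at one end of the new bond C3-C6. Each product is a six-membered dihydropyran ring, running O7, C9, C4, C5, C3, C6. In this ring C9 bears the methyl group from the diene, C3 the hydroxymethyl group and C6 the group that differs between the members.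

The two barriers have one kind of zero: the separated molecules; two barriers that lie 1.0 kcal/mol or less apart count as too close to call; all barriers here are electronic energies in the gas phase; the energies at both levels rest on the geometries optimised at B3LYP-D3(BJ)/def2-SVP.

At B3LYP/def2-SVP the barrier is 28.4 kcal/mol for the methyl member and 14.7 kcal/mol for the trifluoromethyl member; between the two lies a gap of 13.7 kcal/mol, the trifluoromethyl member being the lower.

The barriers at B3LYP-D3(BJ)/def2-SVP are 19.6 kcal/mol for the methyl member and 5.6 kcal/mol for the trifluoromethyl member; the trifluoromethyl member's is the lower by 14.0 kcal/mol.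

Between B3LYP/def2-SVP and B3LYP-D3(BJ)/def2-SVP the two barriers move by -8.8 kcal/mol (the methyl member) and -9.1 kcal/mol (the trifluoromethyl member); the gap, the trifluoromethyl member's barrier less the methyl member's, goes from -13.7 kcal/mol to -14.0 kcal/mol: a move of 0.3 kcal/mol.

Over 509 counted pairs, made of 516 reactions of this class, 7.2 kcal/mol is the median size of a barrier's move and 0.3 kcal/mol that of a gap's; eight of ten gaps move by 0.8 kcal/mol or less; counted over the 349 pairs whose gap is called at B3LYP/def2-SVP: the same order at B3LYP-D3(BJ)/def2-SVP in 322, the other order in 2, too close to call in 25; this pair is one of those counted.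

For a further pair of this class, the gap at B3LYP-D3(BJ)/def2-SVP is usually found within 0.8 kcal/mol of the gap at B3LYP/def2-SVP; a single barrier is another matter: its median move, 7.2 kcal/mol, is at least twice the gap's, 0.3 kcal/mol; how true either level is lies outside these numbers.

This pair's own move of the gap, 0.3 kcal/mol, lies within the 0.8 kcal/mol of eight in ten; the trifluoromethyl member has the lower barrier at B3LYP/def2-SVP and at B3LYP-D3(BJ)/def2-SVP alike: the order holds.

How often such an estimate holds was counted on some computed cases of the class; for further cases it may hold less often.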